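`FC(F)(F)[C:9]#[CH:7].Cl[B:1](Cl)[Cl:2]>>FC(F)(F)/[C:9](=[CH:7]/[Cl:2])[B:1](Cl)Cl`

`FC(F)(F)c1ccc([C:9]#[CH:7])cc1.Cl[B:1](Cl)[Cl:2]>>FC(F)(F)c1ccc(/[C:9](=[CH:7]/[Cl:2])[B:1](Cl)Cl)cc1`

Read from left to right, both reactions drawn here are of one class: each is a haloboration of an alkyne, boron and the halogen adding to one side over four centres.

One group separates the two drawings: C9 carries a trifluoromethyl group in the trifluoromethyl member and a 4-(trifluoromethyl)phenyl group in the 4-(trifluoromethyl)phenyl member. Each alkyne is terminal, with its hydrogen on C7 and the varied group on C9. The partner in both reactions is boron trichloride, with boron labelled B1 and one of its three chlorines labelled Cl2. In both members C9-B1 forms, C7-Cl2 forms and B1-Cl2 breaks, and the triple bond C9-C7 of the alkyne is a double bond in the product. C9 is one of the reacting atoms, and the varied group stands directly on it. In the trifluoromethyl member, the carbon bearing the three fluorines is bonded straight to C9. In the 4-(trifluoromethyl)phenyl member, a ring carbon is bonded to C9, and the trifluoromethyl group sits para to that ring carbon. Each product is a chlorinated alkene with boron on it. C9 bears the varied group and B1, which keeps two chlorines. C7 bears Cl2 and its hydrogen. As drawn, B1 and Cl2 stand cis across the double bond in both products.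

Gaps of 1.0 kcal/mol or less are left uncalled; the two barriers have the same kind of zero: the separated molecules; the barriers are given in electronic energy, all of them at B3LYP-D3(BJ)/def2-SVP; one set of geometries, from the gas phase, serves both media. The trifluoromethyl member's barrier stands at 18.0 kcal/mol and the 4-(trifluoromethyl)phenyl member's at 16.7 kcal/mol in the gas phase, a gap of 1.3 kcal/mol with the 4-(trifluoromethyl)phenyl member as the lower. In a conductor-like polarizable continuum model of toluene one finds a barrier of 16.2 kcal/mol for the trifluoromethyl member and of 14.8 kcal/mol for the 4-(trifluoromethyl)phenyl member: the 4-(trifluoromethyl)phenyl member has the lower barrier, by 1.4 kcal/mol. Going from the gas phase to the conductor-like model of toluene, the barrier of the trifluoromethyl member moves by -1.8 kcal/mol, that of the 4-(trifluoromethyl)phenyl member by -1.9 kcal/mol; taken as the 4-(trifluoromethyl)phenyl member's barrier less the trifluoromethyl member's, the gap is -1.3 kcal/mol in the gas phase and -1.4 kcal/mol in the conductor-like model of toluene, a move of 0.1 kcal/mol. Among 50 counted pairs that 59 reactions of the class form, a barrier's move has a median size of 1.9 kcal/mol, a gap's move one of 0.2 kcal/mol, and eight of ten gaps move by no more than 1.0 kcal/mol; taken over the 34 pairs whose gap is called in the gas phase: the same order in the conductor-like model of toluene in 32, the other order in none, too close to call in 2; the class's count takes in this pair too. Where a further pair of the class comes in, the gap in the gas phase stands for the gap in the conductor-like model of toluene, give or take 1.0 kcal/mol in eight cases of ten; the barriers themselves move at least twice as far: 1.9 kcal/mol in the median against 0.2 kcal/mol; the 1.0 kcal/mol comes from the spread of the gaps' moves and says nothing of the error of the continuum model. Worked on this pair: a move of 0.1 kcal/mol, within the allowance of 1.0 kcal/mol; the pair's order holds: the 4-(trifluoromethyl)phenyl member has the lower barrier in the gas phase and in the conductor-like model of toluene.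

How often such an estimate holds was counted on some computed cases of the class; for further cases it may hold less often.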